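Bonds to make and bonds to change, on the drawing `O=[C:1]=[CH:7]F.CC(Cl)=[C:6]=[O:4]>>C/C(Cl)=[C:6]1\[C@H:7](F)[C:1](=O)[O:4]1`: C7-C6 and C1-O4 form, and nothing is cut outright. C7-C1 drops to a single bond, and C6-O4 drops to a single bond. Read off the drawing, this is two ketenes joining up. One partner, `O=[C:1]=[CH:7]F`, is fluoroketene: C1 is its central ketene carbon, with an oxygen of its own, and C7 is its end carbon, carrying one hydrogen and the fluorine. The other partner, `CC(Cl)=[C:6]=[O:4]`, is methylchloroketene: C6 is its central carbon, O4 is its oxygen, and an unlabelled end carbon carries the methyl group and the chlorine.

Now follow the atoms through to the product, `C/C(Cl)=[C:6]1/[O:4][C:1](=O)[C@H:7]1F`. C7 reaches across to C6, and O4 reaches across to C1. The product ring has four atoms, running C6, C7, C1, O4 and back to C6, so it is a four-membered lactone. C1 keeps its own oxygen as the carbonyl group of that lactone. C6 keeps its double bond to the unlabelled carbon, which now stands outside the ring with its methyl group and chlorine. C7 ends up as a ring carbon with four different neighbours: hydrogen, fluorine, C6 and C1. The product is drawn with a defined configuration at C7 and a defined geometry at the double bond outside the ring.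

So each partner gives up one of its two adjoining double bonds: fluoroketene the carbon-carbon one, methylchloroketene the carbon-oxygen one. The two ketenes play different parts in the same step. The question for a chemist planning this coupling is how high its saddle point stands.

Each number in a solvent rests on single points at the gas-phase geometries, in electronic energy at B3LYP-D3(BJ)/def2-SVP, and is set against the gas phase; the barrier is counted from the complex of the two partners; up to 0.5 kcal/mol counts as about the same. For the step as drawn, the calculation gives a barrier of 20.5 kcal/mol in the gas phase. Acetonitrile lowers the barrier by 7.0 kcal/mol in the conductor-like model and lowers it by 7.8 kcal/mol in SMD. Toluene lowers the barrier by 3.6 kcal/mol in the conductor-like model and lowers it by 3.3 kcal/mol in SMD. Acetonitrile leaves the barrier 3.4 kcal/mol below where toluene leaves it, both in the conductor-like model. By charge is meant the IAO charge. The labelled atoms, as drawn, are the ketene carbons C1 and C6, the fluorine-bearing carbon C7 and the oxygen O4; C7-C6 and C1-O4 form at them, C7-C1 drops to a single bond, and C6-O4 drops to a single bond. The labelled atoms bear about as much charge, whatever its sign, at the transition state as at the reactant end of the path. Of every 100 steps computed alike whose labelled atoms bear about as much charge, signs aside, at the transition state, acetonitrile in the conductor-like model lowers the barrier in 51, leaves it about the same in 33 and raises it in 16: this step is one of the 51 with the lower barrier; in SMD acetonitrile lowers this step's barrier.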